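`FC(F)(F)[C:8]([C@@H:9](c1ccccc1)[CH2:6][CH:7]=[CH2:5])=[CH2:1]`

On C8 sits a trifluoromethyl group, and next door on C9 sit a phenyl ring and one hydrogen; the rest of the reacting chain carries hydrogen alone. Reaction to keep in front of me: `FC(F)(F)[C:8]([C@@H:9](c1ccccc1)[CH2:6][CH:7]=[CH2:5])=[CH2:1]>>FC(F)(F)/[C:8](=[CH:9]\c1ccccc1)[CH2:1][CH2:5][CH:7]=[CH2:6]`. The step drawn here, read from left to right, is a Cope rearrangement.

Reading the reactant: it is an open chain with two drawn carbon-carbon double bonds, one between C1 and C8, the other between C5 and C7. C8 holds the methylene end C1, the trifluoromethyl group and C9. C9 is a stereocentre as drawn, holding the phenyl ring, one hydrogen, C8 and C6. C6 is a methylene group linking C9 to C7, and C7 carries the methylene end C5. C9 and C6 are the two saturated atoms between the double bonds.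

Now the changes, as the two drawings give them. C6-C9 breaks. C5-C1 forms, joining the two methylene ends. C5-C7 drops to a single bond, and C8-C1 drops to a single bond. C7-C6 rises to a double bond, and C9-C8 rises to a double bond. Neither the phenyl ring nor the trifluoromethyl group has a bond that changes. At the saddle point the reacting atoms C1, C8, C9, C6, C7 and C5 form a ring of six atoms, a boat.

New in the product: C1 and C5 are now two linked methylene groups between C8 and C7, and C6 is the methylene end of the chain. C9 bears the phenyl ring and one hydrogen and is a stereocentre no longer, and the phenyl ring and the trifluoromethyl group stand on the same side of the double bond between C8 and C9.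

On geometries from B3LYP-D3(BJ)/def2-SVP throughout: electronic energies in the gas phase, with barriers from the reactant at its lowest located minimum. From B3LYP-D3(BJ)/def2-SVP to B3LYP-D3(BJ)/def2-TZVP this step's barrier goes from 35.9 kcal/mol to 36.2 kcal/mol: by +0.3 kcal/mol. Its class, 506 steps computed alike, has a median of -0.3 kcal/mol for that change, with eight of ten from -1.0 kcal/mol to +0.7 kcal/mol: this step lies inside that span. The class's median move, -0.3 kcal/mol, is small: what counts on a next step of this class computed alike is the allowance: the barrier at B3LYP-D3(BJ)/def2-SVP with the median added came within 1.0 kcal/mol of the barrier at B3LYP-D3(BJ)/def2-TZVP in eight of ten or more of these steps. Tried on this step: 35.6 kcal/mol expected, 36.2 kcal/mol found at B3LYP-D3(BJ)/def2-TZVP: off by 0.6 kcal/mol, inside the allowance. On the same geometries the more reliable ωB97M-V/def2-TZVP gives this step a barrier of 45.0 kcal/mol.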